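Let us start at the whiteboard with the ring of atoms in which the bonds change: at the saddle point of `CO[c:6]1[cH:5][cH:2]o[cH:3]1.Fc1cc(F)cc([CH:1]=[O:8])c1>>CO[C:6]1=[CH:5][C@H:2]2O[C@@H:3]1[C@H:1](c1cc(F)cc(F)c1)[O:8]2`, the six reacting atoms C3, C6, C5, C2, O8 and C1 form that ring, and the shape is exo. As drawn, from left to right, this step is a hetero-Diels-Alder reaction of a diene with a heterodienophile. On the left, C3 and C2 are the two ring carbons bonded to the ring oxygen, C6 carries the methoxy group, and C5 links C6 to C2. C1 is the aldehyde carbon, bearing the aryl ring with its two fluorines, and O8 is the aldehyde oxygen. Two bonds form, C3-C1 and C2-O8. C1-O8, C3-C6 and C5-C2 each drop to a single bond, and C6-C5 rises to a double bond.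

How high does the barrier stand at each level, what reaction energy goes with it, and how large is the shift from one level to the next? We optimised the saddle point and the minima on both sides at B3LYP-D3(BJ)/def2-SVP, and each further level is a single point on those structures. For the energies we need a convention: the level is B3LYP-D3(BJ)/def2-SVP in the gas phase, the energies are given in electronic energy and a barrier is counted from the separated molecules, unless something else is named. On these structures we begin with an 18.1 kcal/mol barrier above the separated molecules, in electronic energy at B3LYP-D3(BJ)/def2-SVP in the gas phase. Beside it goes a reaction energy of 2.6 kcal/mol between the separate, relaxed molecules of the two sides, in electronic energy at B3LYP-D3(BJ)/def2-SVP in the gas phase.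

Now we turn to the next entry, and the board carries a 23.9 kcal/mol barrier above the separated molecules, in electronic energy at B3LYP/6-31G(d)//B3LYP-D3(BJ)/def2-SVP in the gas phase. For the two sides of the equation we write a reaction energy of 7.2 kcal/mol between the separate, relaxed molecules of the two sides, in electronic energy at B3LYP/6-31G(d)//B3LYP-D3(BJ)/def2-SVP in the gas phase. From B3LYP-D3(BJ)/def2-SVP to B3LYP/6-31G(d)//B3LYP-D3(BJ)/def2-SVP the barrier, counted from the separated molecules, rises by 5.8 kcal/mol; both barriers are in electronic energy in the gas phase.

For the last entry on the board the calculation finds an 18.2 kcal/mol barrier above the separated molecules, in electronic energy at ωB97M-V/def2-TZVP//B3LYP-D3(BJ)/def2-SVP in the gas phase. The two sides of the equation stand at a reaction energy of -3.3 kcal/mol between the separate, relaxed molecules of the two sides, in electronic energy at ωB97M-V/def2-TZVP//B3LYP-D3(BJ)/def2-SVP in the gas phase. From B3LYP-D3(BJ)/def2-SVP to ωB97M-V/def2-TZVP//B3LYP-D3(BJ)/def2-SVP the barrier, counted from the separated molecules, moves by 0.1 kcal/mol: the two values count as about the same; both barriers are in electronic energy in the gas phase.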